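In `CO[C@@H:2](C)/[CH:7]=[CH:3]\[CH:1]=[CH2:4]` the carbon C2 carries a methoxy group, a methyl group, the hydrogen H2 and the vinylic carbon C7. From C7 the chain runs through C3 and C1 to the terminal methylene carbon C4, with double bonds drawn at C7-C3 and C1-C4. In `CO/[C:2](C)=[CH:7]/[CH:3]=[CH:1]\[CH3:4]` the same hydrogen sits on C4, which has become a methyl end.

Which bonds must change to get from one drawing to the other? H2-C2 breaks and H2-C4 forms. C2-C7 rises to a double bond, and C3-C1 rises to a double bond. C7-C3 drops to a single bond, and C1-C4 drops to a single bond. The methoxy group and the methyl group stay on C2, which in the product is an alkene carbon.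

Where do the geometries come from? The saddle point and the minima on both sides were optimised at B3LYP-D3(BJ)/def2-SVP in the gas phase, and every other level is a single point on those geometries. For all that comes next, energies are given in electronic energy at B3LYP-D3(BJ)/def2-SVP in the gas phase, unless something else is named, and a barrier is counted from the reactant at its lowest located minimum.

How high is the climb for the hydrogen transfer, and how does the number change with the level? The calculation gives a barrier of 33.6 kcal/mol in electronic energy above the reactant at its lowest located minimum at B3LYP-D3(BJ)/def2-SVP in the gas phase. With the same functional and the other basis set it gives a barrier of 34.5 kcal/mol in electronic energy above the reactant at its lowest located minimum at B3LYP-D3(BJ)/def2-TZVP//B3LYP-D3(BJ)/def2-SVP in the gas phase. The next functional yields a barrier of 37.0 kcal/mol in electronic energy above the reactant at its lowest located minimum at M06-2X/def2-TZVP//B3LYP-D3(BJ)/def2-SVP in the gas phase. The third functional was used with two basis sets. One gives a barrier of 36.2 kcal/mol in electronic energy above the reactant at its lowest located minimum at ωB97X-D/6-311+G(d,p)//B3LYP-D3(BJ)/def2-SVP in the gas phase. The other gives a barrier of 35.3 kcal/mol in electronic energy above the reactant at its lowest located minimum at ωB97X-D/def2-SVP//B3LYP-D3(BJ)/def2-SVP in the gas phase.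

What does the step release or cost? At the level of the geometries the calculation gives a reaction energy of -9.3 kcal/mol in electronic energy between the separate, relaxed molecules of the two sides at B3LYP-D3(BJ)/def2-SVP in the gas phase. The same functional then gives a reaction energy of -9.2 kcal/mol in electronic energy between the separate, relaxed molecules of the two sides at B3LYP-D3(BJ)/def2-TZVP//B3LYP-D3(BJ)/def2-SVP in the gas phase. Next comes a reaction energy of -8.7 kcal/mol in electronic energy between the separate, relaxed molecules of the two sides at M06-2X/def2-TZVP//B3LYP-D3(BJ)/def2-SVP in the gas phase. The third functional gives a reaction energy of -8.3 kcal/mol in electronic energy between the separate, relaxed molecules of the two sides at ωB97X-D/6-311+G(d,p)//B3LYP-D3(BJ)/def2-SVP in the gas phase. Its other basis set gives a reaction energy of -9.2 kcal/mol in electronic energy between the separate, relaxed molecules of the two sides at ωB97X-D/def2-SVP//B3LYP-D3(BJ)/def2-SVP in the gas phase.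

How does each barrier stand against that of the geometry's own level? According to the calculation, going from B3LYP-D3(BJ)/def2-SVP to B3LYP-D3(BJ)/def2-TZVP//B3LYP-D3(BJ)/def2-SVP, in electronic energy in the gas phase, moves the barrier, counted from the reactant at its lowest located minimum, by 0.9 kcal/mol, which counts as about the same. For the next functional, going from B3LYP-D3(BJ)/def2-SVP to M06-2X/def2-TZVP//B3LYP-D3(BJ)/def2-SVP, in electronic energy in the gas phase, raises the barrier, counted from the reactant at its lowest located minimum, by 3.4 kcal/mol. For the third functional, going from B3LYP-D3(BJ)/def2-SVP to ωB97X-D/6-311+G(d,p)//B3LYP-D3(BJ)/def2-SVP, in electronic energy in the gas phase, raises the barrier, counted from the reactant at its lowest located minimum, by 2.7 kcal/mol. Finally, going from B3LYP-D3(BJ)/def2-SVP to ωB97X-D/def2-SVP//B3LYP-D3(BJ)/def2-SVP, in electronic energy in the gas phase, raises the barrier, counted from the reactant at its lowest located minimum, by 1.7 kcal/mol.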